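`C[C:6]1=[CH:7]C[CH:2]=[CH:4]1.O=C[C:5](Cl)=[CH2:1]`

Two bonds have to be made: C7-C1 and C2-C5. Nothing is marked to break. C1-C5 drops to a single bond, C7-C6 drops to a single bond, C4-C2 drops to a single bond, and C6-C4 rises to a double bond. The new six-membered ring runs through C7, C1, C5, C2, C4 and C6.

The five-membered ring is `C[C:6]1=[CH:7]C[CH:2]=[CH:4]1` in the methyl member and `Cl[C:6]1=[CH:7]C[CH:2]=[CH:4]1` in the chloro member, and each reacts with `O=C[C:5](Cl)=[CH2:1]`. The one change I am looking at is the group on C6: methyl in one reaction, chloro in the other. C6 forms neither new bond, but it stands directly beside C7, one end of the diene, and two of the bonds that change order, C7-C6 and C6-C4, meet at C6.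

Three questions come up. What does the swap do to the barrier? What does it do to the two new bonds at the transition state? Where does each step end?

Start with the barrier. Unless something else is named, an energy here is an electronic energy at ωB97M-V/def2-TZVP on geometries from B3LYP-D3(BJ)/def2-SVP in the gas phase, and a barrier is counted from the separated molecules. In the calculation, from the methyl member to the chloro member the barrier in electronic energy above the separated molecules at ωB97M-V/def2-TZVP//B3LYP-D3(BJ)/def2-SVP in the gas phase goes up by 1.7 kcal/mol, from 9.0 kcal/mol to 10.7 kcal/mol.

Now the transition states, one member at a time. C7 is the atom beside the group, and C7-C1 is the new bond that starts there. C2-C5 closes at the other end of the diene. By bond order is meant the Wiberg bond order in the IAO basis, at B3LYP-D3(BJ)/def2-SVP. How do these two bonds stand against each other in each structure? At the transition state of the methyl member, C2-C5 is less advanced than C7-C1. Turning to the other group, at the transition state of the chloro member, C2-C5 is less advanced than C7-C1.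

Setting the two structures side by side, the two members are about the same in the mean share of their change in bond order that the two forming bonds have made, the share of its change in bond order that C7-C1 has made and the share of its change in bond order that C2-C5 has made, all at the transition state. How evenly do the new bonds develop? For that, the two structures show a synchronicity of 0.43 at the transition state of the methyl member and a synchronicity of 0.48 at the transition state of the chloro member. As for where the saddle point lies on the path, the transition state is early in both members.

Where does each step end? The adducts are `C[C:6]1=[CH:4][C@@H:2]2C[C@H:7]1[CH2:1][C@:5]2(Cl)C=O` and `O=C[C@@:5]1(Cl)[CH2:1][C@@H:7]2C[C@H:2]1[CH:4]=[C:6]2Cl`, each with its ring double bond at C6-C4. The step to the first adduct has a reaction energy of -33.0 kcal/mol in electronic energy between the separate, relaxed molecules of the two sides at ωB97M-V/def2-TZVP//B3LYP-D3(BJ)/def2-SVP in the gas phase for the methyl member. The step to the second has a reaction energy of -32.0 kcal/mol in electronic energy between the separate, relaxed molecules of the two sides at ωB97M-V/def2-TZVP//B3LYP-D3(BJ)/def2-SVP in the gas phase for the chloro member.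

The barriers can be read once more from the method that made the geometries, and there the barrier in electronic energy above the separated molecules at B3LYP-D3(BJ)/def2-SVP in the gas phase for the chloro member, 3.1 kcal/mol, is higher than that for the methyl member, 1.6 kcal/mol.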